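The methyl member: `C/[CH:3]=[N+:5](/C)[O-:1].NC(=O)[CH:2]=[CH2:7]>>C[C@@H:3]1[N:5](C)[O:1][CH2:7][C@H:2]1C(N)=O`. The cyclopropyl member: `C/[N+:5]([O-:1])=[CH:3]/C1CC1.NC(=O)[CH:2]=[CH2:7]>>C[N:5]1[O:1][CH2:7][C@@H:2](C(N)=O)[C@@H:3]1C1CC1`.

The two reactions shown share their class: either one, taken from left to right as drawn, is a 1,3-dipolar cycloaddition of a nitrone to an alkene.

Both members share the alkene partner, which carries a carbamoyl group on C2 and has C7 as its methylene end. Both also share the core of the nitrone on the left-hand side: C3 is doubly bonded to N5, and N5 bears a methyl group and O1, with a formal positive charge on N5 and a formal negative charge on O1. Each left-hand side holds two separate molecules, the nitrone and the alkene; each right-hand side holds one molecule. That molecule has two bonds that the left-hand side lacks, C3-C2 and O1-C7, and these close a five-membered ring of C3, N5, O1, C7 and C2. C3-N5 drops to a single bond, and C2-C7 drops to a single bond. The formal charges on N5 and O1 are gone. The one group that is changed is a methyl group in the methyl member and a cyclopropyl group in the cyclopropyl member. In both members it sits directly on C3, an atom whose bonds change: on the left-hand side C3 is a carbon of the nitrone, and on the right-hand side it is a ring atom bonded to C2 and N5.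

Neither the kind of energy nor the medium changes: each number is an electronic reaction energy in the gas phase; either member's reaction energy is a difference between the separate, relaxed molecules of the two sides: right-hand side less left-hand side; at neither level is a structure relaxed again: reactants and products stand as optimised at B3LYP-D3(BJ)/def2-SVP; which member has the lower, that is the more negative, reaction energy is said only for differences above 1.0 kcal/mol.

Taken at B3LYP/def2-SVP, the reaction energy is -20.6 kcal/mol in the methyl member's case and -21.3 kcal/mol in the cyclopropyl member's, 0.7 kcal/mol from each other: no lower member is named.

For the reaction energy at B3LYP-D3(BJ)/def2-SVP the calculation returns -28.1 kcal/mol for the methyl member and -30.1 kcal/mol for the cyclopropyl member: the cyclopropyl member is lower in reaction energy by 2.0 kcal/mol.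

The difference, the cyclopropyl member's reaction energy less the methyl member's, is what a formal exchange would cost or give: the cyclopropyl member's reaction forwards together with the methyl member's backwards.

From B3LYP/def2-SVP to B3LYP-D3(BJ)/def2-SVP, -7.5 kcal/mol is the shift of the methyl member's reaction energy and -8.8 kcal/mol that of the cyclopropyl member's; that takes the difference from -0.7 kcal/mol to -2.0 kcal/mol: a change of 1.3 kcal/mol.

In this class, where 286 pairs of 353 reactions are counted, a pair's difference changes by a median of 0.7 kcal/mol, against 6.9 kcal/mol for a reaction energy alone, both as sizes; in eight pairs out of ten the change is 1.4 kcal/mol or less; ranking is possible at B3LYP/def2-SVP for 188 pairs: at B3LYP-D3(BJ)/def2-SVP the ranking comes out the same in 165, opposite in 2, too close to call in 21; the pairs counted for the class include this pair.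

Given a further pair from this class, take the difference as it stands at B3LYP/def2-SVP and use that value at B3LYP-D3(BJ)/def2-SVP: eight pairs out of ten stay within 1.4 kcal/mol; the lower member stays the lower in 165 of 188 pairs that can be ranked; for a single reaction energy the median shift is 6.9 kcal/mol: at least twice a difference's 0.7 kcal/mol; the accuracy of either level is not what these counts test.

For this pair the rule is off by 1.3 kcal/mol, a miss within the 1.4 kcal/mol that covers eight pairs in ten; at B3LYP/def2-SVP no lower member can be named, while at B3LYP-D3(BJ)/def2-SVP the cyclopropyl member lies lower.

How often such an estimate holds was counted on some computed cases of the class; for further cases it may hold less often.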